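`[Rh+2:4]<-1<-2<-3<-4([O:1]C(C(C)(C)C)=[O:5])(<-[c]5(C)[c]1([c-]2(C)[c]3(C)[c]45C)C)<-[n:3]1c(-c2[cH:6]c(OC)cc(OC)c2)cccc1-c1nc2ccccc2o1`

On both sides of this step, the ring of methyl-bearing carbons, the pyridine nitrogen N3 and the oxygen O1 all stay on Rh4, and the benzoxazole arm and the methoxy groups stay in their places. You asked what moves, and the drawing answers it: `[Rh+2:4]<-1<-2<-3<-4([O:1]C(C(C)(C)C)=[O:5])(<-[c]5(C)[c]1([c-]2(C)[c]3(C)[c]45C)C)<-[n:3]1c(-c2[cH:6]c(OC)cc(OC)c2)cccc1-c1nc2ccccc2o1>>[Rh+2:4]<-1<-2<-3<-45(<-[c]6([c]4([c]1([c-]3([c]26C)C)C)C)C)(<-[n:3]1c(-c2[c:6]5c(cc(c2)OC)OC)cccc1-c1nc2ccccc2o1)<-[O:1]=C([OH:5])C(C)(C)C`

Arrows in the drawing mark atoms through which ligands lend electrons to the metal, and neighbouring carbons with arrows are held side-on as one unit. In kind, the step is a metalation of an aromatic carbon by rhodium, with the proton passed to a bound carboxylate. In the drawing Rh4-C6 and H6-O5 form while C6-H6 breaks. Both energies and geometries rest on a neural network potential, OrbMol v2. In the starting complex Rh4 carries pentamethylcyclopentadienyl and pivalate. At the start C6 is within reach of Rh4, a contact that is not drawn. H6 sits on C6 in the aryl ring, and O5 hangs free on the pivalate. At the finish, Rh4 and N3 belong to a metallacycle that runs through C6, and pivalic acid sits on Rh4 through O1, with the former H6 on O5. The complex holds a single positive charge, and no counterion was included. This is one step of the cycle, from a complex treated as already formed. Opening the carboxylate chelate comes before this step and is not in the barrier.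

The forecaster saw the drawing, the kind of step and a note on the starting form, and no number. It took the metal for a cationic, electron-poor centre and reasoned that, with C6 already touching Rh4, the aryl ring had paid most of its cost for turning toward the metal, leaving only the proton shift through a ring of atoms and a modest climb. The pivalate struck it as a fairly strong base whose free oxygen O5 reached H6 easily, and the methoxy groups as donors that made C6 more nucleophilic. Against that it set the methoxy group beside C6, which crowded the methyl-rich ring, and the benzoxazole arm, which crowded the metal and might strain the metallacycle. For the product it weighed the lost anionic oxygen donor against a strong rhodium-aryl bond, a chelate and the residual contacts of neutral pivalic acid, and it settled on a step a little downhill. It pictured a saddle point late in metal-carbon bonding, with the bond from Rh4 to C6 almost formed, C6-H6 clearly stretched and the proton about midway to O5.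

Now for what the calculation found. Rh4-C6 measures 2.17 Å at the top, against 2.41 Å at the outset and 2.03 Å at the finish. The forecast of 2.17 Å for Rh4-C6 at the saddle point met the computed value. C6-H6 is 1.09 Å at the outset and 1.29 Å at the top. The forecast of 1.33 Å for C6-H6 at the saddle point came out 0.04 Å too long. H6-O5 runs from 1.33 Å at the top to 0.98 Å at the finish. Rh4-O1 measures 2.09 Å at the top, against 2.06 Å at the outset and 2.16 Å at the finish. The angle C6-H6-O5 is 179° at the top. The angle O1-Rh4-C6 measures 91° at the top. The angle N3-Rh4-C6 passes from 76° at the top to 78° at the finish.

OrbMol v2 approximates ωB97M-V/def2-TZVPD; a small network taught at this level on similar steps corrected the electronic energies. Zero-point energy is missing from the electronic energies, and a hydrogen moves in this step. Gas-phase electronic energy is meant, measured from the first minimum. The corrected profile gives a 5.5 kcal/mol barrier. The barrier comes from a single initial conformer. The guess for the barrier, 9.0 kcal/mol, lay 3.5 kcal/mol too high. The second minimum sits 9.1 kcal/mol below the first. On the end minus the start the forecaster said -3.0 kcal/mol, which is 6.1 kcal/mol too high.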